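On the left of `C[N-:9][N+:7]#[C:4]c1ccc([N+](=O)[O-])cc1.[CH:1]#[CH:8]>>C[n:9]1[n:7][c:4](-c2ccc([N+](=O)[O-])cc2)[cH:1][cH:8]1`, a methyl group sits on N9 and a para-nitrophenyl ring sits on C4, while C1 and C8 bear one hydrogen each and no other group.

The step drawn here, read from left to right, is a 1,3-dipolar cycloaddition of a nitrile imine to an alkyne.

What is the first molecule? `C[N-:9][N+:7]#[C:4]c1ccc([N+](=O)[O-])cc1` is an open chain of three atoms, N9, N7 and C4, with the methyl group at one end and the aryl ring at the other. N9 carries the formal negative charge and N7 the formal positive charge, and N7 bears no substituent. C4 is joined to N7 by a triple bond as drawn. The nitro group stands on the ring carbon opposite the one attached to C4.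

What is the second molecule? `[CH:1]#[CH:8]` is acetylene, an alkyne with hydrogen alone at its ends: C1 and C8 are joined by a triple bond, and each carries one hydrogen.

Which bonds change, and between which atoms? Two bonds form. The new bond C4-C1 joins the aryl-bearing carbon of the chain to one alkyne carbon, and the new bond N9-C8 joins the methyl-bearing nitrogen to the other alkyne carbon. With the product drawn in localised bonds, C4-N7 drops to a double bond and C1-C8 drops to a double bond.

What is new in the product? `C[n:9]1[cH:8][cH:1][c:4](-c2ccc([N+](=O)[O-])cc2)[n:7]1` is a pyrazole: a five-membered ring of two adjacent nitrogens and three carbons, with no formal charge left in it. In this ring N9 bears the methyl group, C4 the aryl ring, C1 and C8 one hydrogen each, and N7 no substituent.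

B3LYP-D3(BJ)/def2-SVP, gas phase, for energies, geometries and harmonic frequencies alike; in this class two molecules meet at the saddle point, and both barriers count from the separated molecules. Vibrations keep half a quantum each even at absolute zero: the zero-point energy; its change on the way to the saddle point goes into the barrier. The barrier goes from 3.6 kcal/mol in electronic energy to 4.5 kcal/mol with zero-point energy: by +0.9 kcal/mol. Four in five of 108 counted reactions of the class show a correction from +0.5 kcal/mol to +1.1 kcal/mol, median +0.8 kcal/mol. A margin of 0.3 kcal/mol around the electronic barrier plus 0.8 kcal/mol took in at least four in five of these reactions: keep it for a further reaction. 3.6 kcal/mol plus 0.8 kcal/mol makes 4.4 kcal/mol; computed: 4.5 kcal/mol; the gap, 0.1 kcal/mol, lies inside the margin.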